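In `C/[CH:1]=[CH:9]\CC#N.N#Cc1cccc([C:5](=[O:10])[O:8][OH:3])c1>>C[C@H:1]1[C@@H:9](CC#N)[O:3]1.N#Cc1cccc([C:5]([OH:10])=[O:8])c1` the double bond runs between C1 and C9, C1 carries a methyl group, and C9 carries the cyanomethyl group. Its cyano group stands with a methylene carbon between it and C9. In the bromo member the same carbon carries bromine directly, as in `C/[CH:1]=[CH:9]\Br`. The peracid `N#Cc1cccc([C:5](=[O:10])[O:8][OH:3])c1` and the methyl group on C1 stay as they are. O3 is the outer oxygen of the peroxide: C1-O3, C9-O3 and H3-O10 form, while O3-O8 and O3-H3 break. C9 is one of the two carbons that bond to O3, so the group that changes sits on a reacting atom.

The forecaster reasoned that a peracid would attack the double bond as an electrophile. It reasoned that the barrier should go with how electron-rich that bond is. Bromine on C9 should deactivate the double bond strongly. The pull of the cyano group should reach C9 more weakly through the methylene carbon. The forecaster expected the cyanomethyl member to have the lower barrier, and it guessed a figure for the gap.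

Unless something else is named, an energy here is an electronic energy at ωB97M-V/def2-TZVP on geometries from B3LYP-D3(BJ)/def2-SVP in the gas phase, and a barrier is counted from the separated molecules. On the order of the two barriers, the blind forecast that the cyanomethyl member would have the lower barrier holds: the barrier in electronic energy above the separated molecules at ωB97M-V/def2-TZVP//B3LYP-D3(BJ)/def2-SVP in the gas phase for the bromo member, 23.5 kcal/mol, is higher than that for the cyanomethyl member, 20.3 kcal/mol. The blind forecast of 3.0 kcal/mol for the gap by which the cyanomethyl member would lie below the other, both barriers taken in electronic energy above the separated molecules at ωB97M-V/def2-TZVP//B3LYP-D3(BJ)/def2-SVP in the gas phase, came out 0.2 kcal/mol too small, which counts as a hit. In the calculation, the barrier in electronic energy above the separated molecules at ωB97M-V/def2-TZVP//B3LYP-D3(BJ)/def2-SVP in the gas phase of the cyanomethyl member lies 3.2 kcal/mol below that of the bromo member.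

Now the transition states. The bond to ask about now is C9-O3, on the carbon that carries the group. By bond order is meant the Wiberg bond order in the IAO basis, at B3LYP-D3(BJ)/def2-SVP. The optimised structures have C9-O3 at the transition state of the cyanomethyl member, 2.04 Å, is shorter than that bond at the transition state of the bromo member, 2.19 Å. For this bond, the share of its change in bond order that C9-O3 has made at the transition state of the cyanomethyl member, 34%, is larger than that at the transition state of the bromo member, 26%.

The other new carbon-oxygen bond is C1-O3, on the carbon with the methyl group. Here C1-O3 at the transition state of the cyanomethyl member, 2.15 Å, is longer than that bond at the transition state of the bromo member, 1.98 Å, and the share of its change in bond order that C1-O3 has made at the transition state of the bromo member, 39%, is larger than that at the transition state of the cyanomethyl member, 29%. Inside the bromo member, C1-O3 at the transition state of the bromo member, 1.98 Å, is shorter than C9-O3, 2.19 Å. Inside the cyanomethyl member, C9-O3 at the transition state of the cyanomethyl member, 2.04 Å, is shorter than C1-O3, 2.15 Å.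

Then come the bonds around the peroxide and its proton. The two members are about the same in the H3-O10 distance, the O3-H3 distance, the O3-O8 distance, the share of its change in bond order that H3-O10 has made, the share of its change in bond order that O3-H3 has made and the share of its change in bond order that O3-O8 has made, all at the transition state. O3-O8 is further along than O3-H3 at the transition state of the bromo member, and at the transition state of the cyanomethyl member, O3-O8 is further along than O3-H3. Setting the carbon-oxygen bonds beside O3-H3, at the transition state of the bromo member, C1-O3 is further along than O3-H3, and C9-O3 is further along than O3-H3 at the transition state of the cyanomethyl member. On the position along the path, the transition state is early in both members.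

At the products, the reaction energy in electronic energy between the separate, relaxed molecules of the two sides at ωB97M-V/def2-TZVP//B3LYP-D3(BJ)/def2-SVP in the gas phase for the bromo member, -52.0 kcal/mol, is higher than that for the cyanomethyl member, -53.7 kcal/mol.

Does the C1-O3 distance at the transition state go along with the barrier in this pair?

In this pair the lower barrier in electronic energy above the separated molecules at ωB97M-V/def2-TZVP//B3LYP-D3(BJ)/def2-SVP in the gas phase goes with the longer C1-O3 distance at the transition state.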